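The step is drawn as `C=C[N:1]([CH3:7])[CH2:9][O:6]C>>C=C[N:1]=[CH2:9].C[O:6][CH3:7]`. N1 of the reactant `C=C[N:1]([CH3:7])[CH2:9][O:6]C` carries three carbon groups: a vinyl group, the methyl group C7 and the methylene group C9. C9 links N1 to the oxygen O6, and O6 carries a second methyl group, which bears no label. The reactant is thus an open-chain tertiary amine with a methoxy group on one of its carbon substituents. Its class: steps of two public data sets, computed anew, in which bonds between the same elements form, break and change their order in the same pattern.

All atoms of the reactant are neutral as drawn. N1 and O6 bear no hydrogen, C7 bears three hydrogens and C9 bears two, and these hydrogens stay in place on both sides of the reaction. The vinyl group stays on N1, with its carbon-carbon double bond drawn on both sides, and the unlabelled methyl group stays on O6. The changes are confined to four atoms: N1, C7, O6 and C9. The C7-N1 bond breaks, so C7 is lost from the nitrogen. The O6-C9 bond breaks, so the methylene carbon is parted from the oxygen. The C7-O6 bond forms, and C9-N1 rises to a double bond. At the saddle point the reacting atoms N1, C7, O6 and C9 form a ring of four atoms. One molecule gives two: the imine `C=C[N:1]=[CH2:9]`, in which N1 now bears the vinyl group and a double bond to the methylene carbon C9, and dimethyl ether `C[O:6][CH3:7]`, in which O6 now bears two methyl groups. On geometries from B3LYP-D3(BJ)/def2-SVP throughout: electronic energies in the gas phase, with barriers from the minimum at the reactant end of the path. This step's barrier reads 95.0 kcal/mol at M06-2X/def2-TZVP and 92.3 kcal/mol at ωB97M-V/def2-TZVP, a move by -2.7 kcal/mol. The 143 steps of its class computed alike show -3.2 kcal/mol in the median for that change, eight of ten between -3.8 kcal/mol and -2.0 kcal/mol: this step lies inside that span. For a next step of this class computed alike: add the class's median to the barrier at M06-2X/def2-TZVP and allow for 1.2 kcal/mol: in eight of ten or more of these steps the sum lay that near the barrier at ωB97M-V/def2-TZVP. This step's own sum, 91.8 kcal/mol, misses its barrier at ωB97M-V/def2-TZVP by 0.5 kcal/mol: within the allowance; without the median added the miss is 2.7 kcal/mol; this step is one of the 143 steps counted.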